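How far along its path does the saddle point of this step lie, and where does that place it among the steps of its class?

At the reactant end of the path, before any bond has started to change, the two molecules are still separate species. The reaction as drawn is `[F:4][C:7][F:6].CC(C)(C1OCCO1)[C:2]#[CH:3]>>CC(C)(C1OCCO1)[C:2]1=[CH:3][C@:7]1([F:4])[F:6]`. As drawn, from left to right, this step is an addition of a singlet carbene to an alkyne (a cyclopropene forms).

One of the two molecules is difluorocarbene, `[F:4][C:7][F:6]`. It consists of a single carbon atom, C7, which bears F4 and F6 and nothing else, and it has two bonds in all. The other molecule is a terminal alkyne, `[CH:3]#[C:2]C(C)(C)C1OCCO1`. Its triple bond joins C2 and C3. The two alkyne carbons differ as drawn. C3 is the end of the chain and carries one hydrogen atom. C2 carries a quaternary carbon, and that carbon bears two methyl groups and a dioxolane ring. The ring has five members: two oxygen atoms, two methylene carbons and the carbon between the oxygen atoms. This last carbon is the ring's point of attachment to the quaternary carbon. Neither oxygen atom stands directly on an alkyne carbon.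

Now the changes between the two ends of the path. C7-C3 forms, and C7-C2 forms, both new bonds ending on the same atom, C7. C3-C2 drops to a double bond. No bond breaks in the drawn structures. F4 and F6 stay on C7, the hydrogen atom stays on C3, and the quaternary carbon stays on C2.

The product is `CC(C)([C:2]1=[CH:3][C:7]1([F:4])[F:6])C1OCCO1`. It is a cyclopropene, with a three-membered all-carbon ring that holds one double bond. The atoms of this ring are C2, C3 and C7. In the product C7 has four bonds, to F4, F6, C2 and C3. C3 is bonded to C2, C7 and its hydrogen atom, and C2 is bonded to C3, C7 and the quaternary carbon. The dioxolane ring and the two methyl groups appear unchanged on both sides of the arrow.

At B3LYP-D3(BJ)/def2-SVP in the gas phase: electronic energies, counted from the complex of the two partners; a bond's progress is the share made of its change in Wiberg bond order between the path's two ends. This step's barrier is 9.7 kcal/mol and its reaction energy -53.4 kcal/mol. The saddle point has C7-C3 at 2.49 Å (bond order 0.35) and C7-C2 at 1.95 Å (bond order 0.42). There the two forming bonds have come 37% of their way on the mean; in its class, 141 steps computed alike, the median is 26% and eight of ten lie between 19% and 36%: this step lies at the upper edge of that span, within a point of its end. Of these steps the half with a reaction energy of -64.2 kcal/mol or under has its saddle points at a median of 25%, the other half at 31%: in this class the bonds have come less far at the saddle points of the more downhill steps; this step is of the less downhill half. Over 159 classes computed alike the classes' saddle points lie at a median of 26% in the most downhill third of the classes, by their median reaction energies (-108.0 kcal/mol to -34.6 kcal/mol), of 39% in the middle third and of 51% in the third at the uphill end (-9.5 kcal/mol to +38.3 kcal/mol); this step's class, at -64.2 kcal/mol, stands in the first third; for related steps textbooks know this direction, the more downhill the earlier the saddle point, as the Hammond postulate. Eight of ten or more of the steps of this step's class keep within 10 points of its median; allow for as much on a next step of the class; less far the more downhill that next step is.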